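The question is which bonds change in the step `FC(F)(F)[C:1]#[N+:4][O-:2].CC[C:5]#[C:6]C(=O)OC>>CC[c:5]1[o:2][n:4][c:1](C(F)(F)F)[c:6]1C(=O)OC` and how high its barrier is.

In the nitrile oxide `FC(F)(F)[C:1]#[N+:4][O-:2]` a trifluoromethyl group sits on C1, and C1 is joined by a triple bond to N4. N4 bears a formal positive charge and is bonded on its other side to O2, which bears a formal negative charge. The reacting unit of this molecule is the chain C1, N4, O2, with C1 and O2 as its two ends. In the alkyne `CC[C:5]#[C:6]C(=O)OC` an ethyl group sits on C5 and a methyl ester group sits on C6, and C5 and C6 are joined by a triple bond. Neither alkyne carbon bears a hydrogen.

Each reactant thus offers two ends, and two pairings of those ends can be drawn: C1 with C6 and O2 with C5, or C1 with C5 and O2 with C6. The product `CC[c:5]1[o:2][n:4][c:1](C(F)(F)F)[c:6]1C(=O)OC` settles this: C1 is bonded to C6, and O2 is bonded to C5. The new bonds are therefore C1-C6 and O2-C5, two bonds that form in the same step, and no atom leaves. The product holds a ring of five atoms, running O2, N4, C1, C6, C5 and back to O2. The ester group on C6 now stands next to the trifluoromethyl group on C1, while the ethyl group on C5 stands next to O2. C1-N4 and C6-C5, drawn as triple bonds in the reactants, are ring bonds in the product, and N4-O2 is a ring bond as well. At the transition state the reacting atoms C1, N4, O2, C5 and C6 form a ring of five atoms.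

That leaves the height of the barrier. Each number in a solvent rests on single points at the gas-phase geometries, in electronic energy at B3LYP-D3(BJ)/def2-SVP, and is set against the gas phase; the barrier is counted from the complex of the two partners; up to 0.5 kcal/mol counts as about the same. For this step the calculation gives a barrier of 14.8 kcal/mol in the gas phase. Acetonitrile raises the barrier by 0.7 kcal/mol in the conductor-like model and raises it by 1.0 kcal/mol in SMD. Toluene raises the barrier by 0.4 kcal/mol in the conductor-like model and raises it by 0.9 kcal/mol in SMD: the first counts as about the same as in the gas phase. In the conductor-like model the barrier comes out about the same in acetonitrile and in toluene: 0.3 kcal/mol apart.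

The charges are IAO charges. The labelled atoms are C1, N4 and O2 of the nitrile oxide and C5 and C6 of the alkyne; at them C1-C6 and O2-C5 form, and C1-N4, N4-O2 and C6-C5 change their order. Signs aside, the labelled atoms bear 0.14 e less charge at the transition state than at the reactant end of the path. Take 100 steps computed alike whose labelled atoms bear over 0.10 e less charge, signs aside, at the transition state: acetonitrile in the conductor-like model lowers the barrier in 31 of them, leaves it about the same in 36 and raises it in 33; this step is among the 33 with the higher barrier; in SMD acetonitrile raises this step's barrier.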